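What does the step `O=c1o[cH:4][cH:7][cH:3][cH:2]1.C[C:8](C)=[CH:6]C#N>>C[C:8]1(C)[C@H:4]2OC(=O)[C@H:2]([CH:3]=[CH:7]2)[C@@H:6]1C#N` do, and how far does its barrier depend on the kind of calculation behind it?

The step drawn here, read from left to right, is a Diels-Alder reaction of a 2-pyrone with an alkene.

Two bonds have to be made, C2-C6 and C4-C8, and none of the drawn bonds has to break outright. Both new bonds join a ring carbon of the pyrone `O=c1[cH:2][cH:3][cH:7][cH:4]o1` to a carbon of the alkene `C[C:8](C)=[CH:6]C#N`. Start with the pyrone. It is a six-membered ring of five carbons and one oxygen, and one of those carbons is the carbonyl carbon of a cyclic ester. Going round from that carbonyl carbon you meet C2, C3, C7 and C4, and C4 is bonded to the ring oxygen. C2 and C4 are therefore the two ends of a four-carbon stretch, each bearing one hydrogen: C2 stands next to the carbonyl carbon, C4 next to the ring oxygen. Written with alternating bonds, that stretch has double bonds at C2-C3 and C7-C4 and a single bond at C3-C7. Now the alkene. Its double bond is C6-C8. C8 bears two methyl groups and no hydrogen; C6 bears one hydrogen and the cyano group. So C2 meets the cyano-bearing carbon C6, and C4 meets the dimethyl-bearing carbon C8. C2-C3 and C7-C4 each drop to a single bond, C6-C8 drops to a single bond, and C3-C7 rises to a double bond. In the product, a new six-membered carbon ring runs through C2, C6, C8, C4, C7 and C3, and the ester group of the pyrone stays as a bridge between C2 and C4; C3-C7 is its one carbon-carbon double bond.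

The geometries come from B3LYP-D3(BJ)/def2-SVP; the barriers, electronic energies in the gas phase, count from the separated molecules. Between M06-2X/def2-TZVP and ωB97M-V/def2-TZVP this step's barrier moves by 0.0 kcal/mol: from 23.9 kcal/mol to 23.9 kcal/mol. In its class, 36 steps computed alike, the same change comes to 0.0 kcal/mol in the median and to between -0.4 kcal/mol and +0.5 kcal/mol in eight of ten: this step lies inside that span. Between M06-2X/def2-TZVP and ωB97M-V/def2-TZVP the class's median move is small, 0.0 kcal/mol: on a next step of this class computed alike it is the allowance that counts: 0.5 kcal/mol around the barrier at M06-2X/def2-TZVP with the median added, as in eight of ten or more of these steps. For this step too the sum came within the allowance: 23.9 kcal/mol, 0.0 kcal/mol from its barrier at ωB97M-V/def2-TZVP; with nothing added the two barriers lie 0.0 kcal/mol apart; this step is itself among the 36 steps counted.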